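`CS[C:7](=[S:4])[O:6][c:2]1cccc(-c2ccccc2)c1`

C2-S4 has to be made and C2-O6 has to be broken in the step `CS[C:7](=[S:4])[O:6][c:2]1cccc(-c2ccccc2)c1>>CS[C:7]([S:4][c:2]1cccc(-c2ccccc2)c1)=[O:6]`. As drawn, from left to right, this step is a 1,3 shift of an aryl group from oxygen to sulfur in O-aryl thiono compounds.

What is the molecule on the left? Its centre is C7, a carbon with three partners: S4 by a double bond, O6 by a single bond, and the sulfur of a methylthio group by a single bond. S4 is a terminal atom, with C7 as its sole partner. O6 has two partners, C7 and C2, and bridges the central carbon and an aryl group.

What is that aryl group? C2 belongs to a benzene ring and carries no hydrogen. A phenyl group stands on the same ring, meta to C2, and the two rings are joined by a single carbon-carbon bond, which makes the aryl group a biphenyl unit.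

What is the molecule on the right? It has the same atoms in a different connection, and the two sides are isomers. C7-O6 rises to a double bond, which gives a carbonyl group, and C7-S4 drops to a single bond. O6 is now the terminal atom, with C7 as its sole partner. S4 has two partners, C7 and C2, and is now the bridge to the aryl group.

What sits at the reacting atoms on this side? C7 carries two sulfur atoms, one bearing the methyl group and one bearing the aryl group. The atom outside the ring at C2 is a sulfur.

The two levels differ in how the energy is computed, not in the structures: the geometries are those of B3LYP-D3(BJ)/def2-SVP; by reaction energy is meant the difference between the reactant and the product, each at its lowest located minimum; electronic energies in the gas phase are used throughout. For this step the calculation gives a reaction energy of -13.8 kcal/mol at B3LYP-D3(BJ)/def2-SVP and of -16.0 kcal/mol at B3LYP-D3(BJ)/def2-TZVP; that is a shift of -2.2 kcal/mol. Within the class, over 253 counted steps, the shift has its median at -2.4 kcal/mol; -2.9 kcal/mol to -2.2 kcal/mol holds eight of ten; among those counted, this step lies at the upper end of that span. As to a further step of the class, take 2.4 kcal/mol off its reaction energy at B3LYP-D3(BJ)/def2-SVP to estimate the one at B3LYP-D3(BJ)/def2-TZVP, allowing 0.5 kcal/mol, as far as that span reaches from the median; that margin is on the change of level alone. On this step: -13.8 kcal/mol less 2.4 kcal/mol gives -16.2 kcal/mol, where B3LYP-D3(BJ)/def2-TZVP gives -16.0 kcal/mol; the two values lie 0.2 kcal/mol apart, inside the margin; if the 2.4 kcal/mol is left out, the gap comes to 2.2 kcal/mol.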